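Bonds to account for in `CS(=O)(=O)[C:9]([CH:6]=[CH2:1])=[CH2:7].N#C/[CH:5]=[CH:2]\C#N>>CS(=O)(=O)[C:9]1=[CH:6][CH2:1][C@@H:5](C#N)[C@@H:2](C#N)[CH2:7]1`: C1-C5 and C7-C2 are the two bonds to make, and the double bonds at C1-C6, C9-C7 and C5-C2 are the ones to take down to single bonds. As drawn, from left to right, this step is a Diels-Alder reaction.

Left-hand partner, `[CH2:1]=[CH:6][C:9](=[CH2:7])S(C)(=O)=O`: an open chain of four carbons, C1, C6, C9, C7, with double bonds at C1-C6 and C9-C7 and a single bond at C6-C9. C1 and C7 are both methylene ends, and these two ends take up the new bonds. C6 carries one hydrogen. C9 carries the methylsulfonyl group, bonded through sulfur, and that sulfur also holds two oxygens and a methyl group. Nothing in that group changes as drawn. Note the asymmetry of the chain: C7 is bonded directly to C9, and C1 is bonded to C6.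

Right-hand partner, `N#C/[CH:5]=[CH:2]\C#N`: two carbons, C5 and C2, joined by a double bond, each with one hydrogen and one cyano group, and the two cyano groups are drawn cis across C5-C2. Both ends of this partner carry the same groups. The pairing as drawn puts C1 on C5 and C7 on C2. C6-C9 rises to a double bond in the same step.

New in `CS(=O)(=O)[C:9]1=[CH:6][CH2:1][C@@H:5](C#N)[C@@H:2](C#N)[CH2:7]1`: a six-membered carbon ring closed by C1-C5 and C7-C2, with its one double bond at C6-C9. C9 now bears the methylsulfonyl group as a ring alkene carbon, C1 and C7 are ring methylenes, and C5 and C2 each bear a hydrogen and a cyano group as drawn stereocentres.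

The geometries come from B3LYP-D3(BJ)/def2-SVP; the barriers, electronic energies in the gas phase, count from the separated molecules. At B3LYP-D3(BJ)/def2-SVP this step's barrier is 9.2 kcal/mol, at ωB97M-V/def2-TZVP 15.4 kcal/mol: a move by +6.2 kcal/mol. Of its class 3,831 steps are computed alike: for them that move has a median of +6.7 kcal/mol, and eight of ten lie between +4.2 kcal/mol and +8.0 kcal/mol: this step lies inside that span. What to allow for on a next step of this class computed alike: 2.5 kcal/mol around the barrier at B3LYP-D3(BJ)/def2-SVP with the class's median added, as in eight of ten or more of these steps. On this step itself 9.2 kcal/mol with the median added gives 15.9 kcal/mol, 0.5 kcal/mol from the 15.4 kcal/mol at ωB97M-V/def2-TZVP: within that allowance.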